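`CC(C)/[CH:7]=[S+:3]/[O-:8].CN(C)C(=O)[CH:4]=[CH2:9]>>CC(C)[C@@H:7]1[S:3][O:8][CH2:9][C@H:4]1C(=O)N(C)C`

`CC(C)/[CH:7]=[S+:3]/[O-:8].Fc1ccccc1[CH:4]=[CH2:9]>>CC(C)[C@H:7]1[S:3][O:8][CH2:9][C@@H:4]1c1ccccc1F`

Read from left to right, both reactions drawn here are of one class: each is a 1,3-dipolar cycloaddition of a sulfine (a thiocarbonyl oxide) to an alkene.

One group is swapped, and it sits on the alkene carbon C4: the dimethylcarbamoyl member carries a dimethylcarbamoyl group there, and the 2-fluorophenyl member carries a 2-fluorophenyl group. The sulfine is the same molecule in both reactions. It has an isopropyl group on C7, a double bond from C7 to S3, and a single bond from S3 to O8, with a formal plus charge on sulfur and a formal minus charge on oxygen. In the dimethylcarbamoyl member, the alkene partner is an amide: the carbonyl carbon is bonded straight to C4, and the nitrogen bears two methyl groups. In the 2-fluorophenyl member, the alkene partner is a styrene, with fluorine on the ring carbon next to the one bonded to C4. The other alkene carbon, C9, is a methylene end in both.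

The bookkeeping is shared by both reactions. Two bonds form, C7-C4 and O8-C9. C7-S3 drops to a single bond, and so does C4-C9. No bond is drawn as breaking. C4, the atom that carries the changed group, is one end of the new C7-C4 bond. Each product is a saturated ring of five atoms, running S3, O8, C9, C4, C7 and back to S3, with the isopropyl group on C7, the member's own group on C4, and no formal charges.

No lower barrier is named where the two lie within 1.0 kcal/mol; the zero of both barriers is the separated molecules; both media are asked on one set of geometries, optimised in the gas phase; the numbers compared are electronic energies at B3LYP-D3(BJ)/def2-SVP.

The barriers in the gas phase are 5.6 kcal/mol for the dimethylcarbamoyl member and 6.8 kcal/mol for the 2-fluorophenyl member; the gap is 1.2 kcal/mol, and the lower barrier is the dimethylcarbamoyl member's.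

For the dimethylcarbamoyl member the barrier in a conductor-like polarizable continuum model of toluene is 7.6 kcal/mol, for the 2-fluorophenyl member it is 8.5 kcal/mol; at 0.9 kcal/mol apart the two are too close to call.

The barriers move by +2.0 kcal/mol for the dimethylcarbamoyl member and by +1.7 kcal/mol for the 2-fluorophenyl member between the gas phase and the conductor-like model of toluene; the gap, the 2-fluorophenyl member's barrier less the dimethylcarbamoyl member's, goes from +1.2 kcal/mol to +0.9 kcal/mol: a move of 0.3 kcal/mol.

Across 436 counted pairs of 356 reactions in this class, a barrier's move has a median size of 1.2 kcal/mol, a gap's move one of 0.3 kcal/mol, and eight of ten gaps move by no more than 0.6 kcal/mol; the order that is called in the gas phase, in 297 pairs, stands in the conductor-like model of toluene in 272, is turned round in none and is too close to call in 25; the count holds this pair too.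

Where a further pair of the class comes in, what the gap is in the gas phase serves as the estimate in the conductor-like model of toluene, and 0.6 kcal/mol is what eight of ten keep within; a single barrier is another matter: its median move, 1.2 kcal/mol, is at least twice the gap's, 0.3 kcal/mol; the 0.6 kcal/mol comes from the spread of the gaps' moves and holds nothing of the error of the continuum model.

This pair's own move of the gap, 0.3 kcal/mol, lies within the 0.6 kcal/mol of eight in ten; and the order that is called in the gas phase cannot be called in the conductor-like model of toluene.

How often such an estimate holds was counted on some computed cases of the class; for further cases it may hold less often.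

The members are compared by their exo transition states, and the endo ones are left out. A basis as small as def2-SVP describes oxidised sulfur poorly. The gas-phase barriers are better taken from ωB97M-V/def2-TZVP, which on the same geometries gives 17.8 kcal/mol for the dimethylcarbamoyl member and 18.5 kcal/mol for the 2-fluorophenyl member.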